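`Clc1cccc([N:5]=[N+:2]=[N-:6])c1.FC(F)C[C:8]#[CH:4]`

Two bonds have to be made in this step, N5-C4 and N6-C8, and none is drawn as breaking: `Clc1cccc([N:5]=[N+:2]=[N-:6])c1.FC(F)C[C:8]#[CH:4]>>FC(F)C[c:8]1[n:6][n:2][n:5](-c2cccc(Cl)c2)[cH:4]1`. One reactant is an azide on a benzene ring that bears a chlorine in the meta position. Its nitrogen chain runs N5, N2, N6: N5 is joined to the benzene ring, N2 stands in the middle and N6 is the terminal nitrogen. The azide is drawn with a formal positive charge on N2 and a formal negative charge on N6, and the product is drawn with no formal charges. The other reactant is a terminal alkyne. Its triple bond C4-C8 joins C4, which carries a hydrogen, to C8, which carries a methylene group and beyond it a difluoromethyl end. The product holds a five-membered ring of three nitrogens and two carbons. Read round that ring, the atoms go N5, N2, N6, C8, C4 and back to N5. The new bonds N5-C4 and N6-C8 close it at both ends of the nitrogen chain. C4 keeps its hydrogen and lies between N5 and C8 in the ring.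

The step drawn here, read from left to right, is a 1,3-dipolar cycloaddition of an azide to an alkyne.

What the drawing leaves open is the energy of the path and the place of the saddle point along it. As a convention, unless the sentence names something else, read every energy as electronic energy at B3LYP-D3(BJ)/def2-SVP in the gas phase and every barrier as measured from the complex of the two partners. Likewise, bond orders are Wiberg bond orders in the IAO basis.

Where does the transition state lie? The transition state comes at 31% of the stretch of the path in which the bonds change. The atoms to look at there are N5 and C4, and N6 and C8. Once 31% of the stretch of the path in which the bonds change lies behind, the electronic energy at B3LYP-D3(BJ)/def2-SVP in the gas phase has come to 19.5 kcal/mol above the complex of the two partners; N5-C4 measures 2.20 Å (bond order 0.27), N6-C8 measures 2.16 Å (0.30).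

How high is the barrier? The climb comes out as a 19.5 kcal/mol barrier in electronic energy above the complex of the two partners at B3LYP-D3(BJ)/def2-SVP in the gas phase. Beside it stands a 23.9 kcal/mol barrier in electronic energy above the complex of the two partners at ωB97M-V/def2-TZVP//B3LYP-D3(BJ)/def2-SVP in the gas phase.

How far have the bond changes come at the transition state? Judged by how far the bond changes have come at the transition state, 22% on average (under 40% early, over 60% late), the transition state is early; the per cent of the stretch says where it lies on the way, which is another measure. The path runs in one stage.

What separates N5 from C4, and N6 from C8, toward the close of the stretch in which these bonds change? Once 97% of the stretch of the path in which the bonds change lies behind, the electronic energy at B3LYP-D3(BJ)/def2-SVP in the gas phase has come to 46.3 kcal/mol below the complex of the two partners; N5-C4 measures 1.49 Å (bond order 1.14), N6-C8 measures 1.39 Å (1.25). From the point at 97% of that stretch the energy has 20.9 kcal/mol yet to fall to the minimum at the product end of the path. The calculation finds a reaction energy that comes to -67.2 kcal/mol in electronic energy between the minima at the two ends of the path at B3LYP-D3(BJ)/def2-SVP in the gas phase.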